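In `CN(C)[C:3](=[CH2:5])[O:1][CH2:9]/[CH:8]=[CH:7]/OC(F)(F)F>>CN(C)[C:3]([CH2:5][C@H:7](OC(F)(F)F)[CH:8]=[CH2:9])=[O:1]` the bond C5-C7 has to be made and the bond O1-C9 has to be broken. Read along the reactant, the atoms C5, C3, O1, C9, C8 and C7 make up an open chain of six atoms, with a double bond at each end: C5-C3 at one end, C8-C7 at the other. C5 is a methylene end, and C3 carries the dimethylamino group as well as O1. C7 carries the trifluoromethoxy group and one hydrogen, C8 carries one hydrogen, and C9 is a methylene joined to O1. The termini of the chain are C5 and C7, so the new bond joins its two ends. The central bond of the chain is O1-C9, and that bond breaks. This exchange leaves neither double bond in its drawn place. In the same step C5-C3 drops to a single bond and C8-C7 drops to a single bond, while C3-O1 rises to a double bond and C9-C8 rises to a double bond. Six bonds change, all of them among the same six atoms. In the product C3 and O1 are the carbonyl of the dimethylamide group, with C5 as the methylene beside it. C9 and C8 are the terminal alkene, with C9 as its methylene end. C7, a doubly bonded carbon in the reactant, is a stereocentre in the product, bearing hydrogen, the trifluoromethoxy group, C5 and C8. The bonds to the dimethylamino and trifluoromethoxy groups stand outside the changes, and each group stays on its carbon. At the saddle point of the step the reacting atoms form a ring of six atoms, in the shape of a chair. How high does that saddle point stand?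

Each number in a solvent rests on single points at the gas-phase geometries, in electronic energy at B3LYP-D3(BJ)/def2-SVP, and is set against the gas phase; the barrier is counted from the minimum at the reactant end of the path; up to 0.5 kcal/mol counts as about the same. For this chair saddle point the calculation finds a barrier of 18.6 kcal/mol in the gas phase. In acetonitrile the conductor-like model lowers the barrier by 0.3 kcal/mol and SMD lowers it by 0.2 kcal/mol: both count as about the same as in the gas phase. In toluene the conductor-like model lowers the barrier by 0.1 kcal/mol and SMD lowers it by 0.2 kcal/mol: both count as about the same as in the gas phase. Between the two solvents in the conductor-like model the barrier differs by 0.2 kcal/mol, which counts as about the same. The charges are IAO charges. The labelled atoms are the six atoms of the chain as drawn in the reactant, C5, C3, O1, C9, C8 and C7, and at them C5-C7 forms, O1-C9 breaks, C3-O1 and C9-C8 rise to double bonds, and C5-C3 and C8-C7 drop to single bonds. Signs aside, the labelled atoms bear 0.26 e more charge at the transition state than at the reactant end of the path. Of every 100 steps computed alike whose labelled atoms bear over 0.10 e more charge, signs aside, at the transition state, acetonitrile in the conductor-like model lowers the barrier in 64, leaves it about the same in 20 and raises it in 16: this step is one of the 20 with about the same barrier; in SMD acetonitrile leaves this step's barrier about the same.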